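`C=C[C:5]#[N+:6][O-:9].C[C:7](C)=[CH:1]Cl`

Two bonds have to be made in this step, C5-C7 and O9-C1, and none is broken outright. The partners are `C=C[C:5]#[N+:6][O-:9]`, in which C5 is triply bonded to N6 and N6 carries the formally negative O9, and `C[C:7](C)=[CH:1]Cl`, in which C7 bears two methyl groups and C1 bears the chlorine. C5 and O9 are the two ends of the three-atom unit running through N6; C7 and C1 are the two ends of the alkene. Joining end to end gives `C=C[C:5]1=[N:6][O:9][C@H:1](Cl)[C:7]1(C)C`, a ring as drawn of five members. In the drawn structures C5-N6 drops to a double bond and C7-C1 drops to a single bond. The vinyl group on C5 stays outside the ring and keeps its own double bond. The formal charges on N6 and O9 are absent in the product. At the saddle point the reacting atoms C5, N6, O9, C1 and C7 form a ring of five atoms.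

The saddle point and the minima on both sides were optimised at B3LYP-D3(BJ)/def2-SVP in the gas phase; the two other levels enter as single points on those geometries. How high is the barrier of this step, and by how much does the number differ when the same stationary points are evaluated at another level? For the energies one convention applies: barriers are counted from the separated molecules; unless something else is named they are given in electronic energy, in the gas phase, at B3LYP-D3(BJ)/def2-SVP.

The shifts come before the absolute values, one level after the other. According to the single points, going from B3LYP-D3(BJ)/def2-SVP to PBE0-D3(BJ)/def2-SVP//B3LYP-D3(BJ)/def2-SVP, in electronic energy in the gas phase, moves the barrier, counted from the separated molecules, by 0.6 kcal/mol, which counts as about the same. For the third level, going from B3LYP-D3(BJ)/def2-SVP to ωB97X-D/def2-SVP//B3LYP-D3(BJ)/def2-SVP, in electronic energy in the gas phase, raises the barrier, counted from the separated molecules, by 4.3 kcal/mol.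

The barriers themselves are taken in the same order of levels. In the calculation, on the geometries optimised at B3LYP-D3(BJ)/def2-SVP, the saddle point's and those of the minima on both sides, the barrier in electronic energy above the separated molecules in the gas phase comes to 14.6 kcal/mol at B3LYP-D3(BJ)/def2-SVP, 15.2 kcal/mol at PBE0-D3(BJ)/def2-SVP and 18.8 kcal/mol at ωB97X-D/def2-SVP.

What remains is the energy difference between the two sides of the step, again level by level. The geometry's own level yields a reaction energy in electronic energy between the separate, relaxed molecules of the two sides at B3LYP-D3(BJ)/def2-SVP in the gas phase that comes to -41.4 kcal/mol. The second level has a reaction energy in electronic energy between the separate, relaxed molecules of the two sides at PBE0-D3(BJ)/def2-SVP//B3LYP-D3(BJ)/def2-SVP in the gas phase that comes to -47.0 kcal/mol. The third level has a reaction energy in electronic energy between the separate, relaxed molecules of the two sides at ωB97X-D/def2-SVP//B3LYP-D3(BJ)/def2-SVP in the gas phase that comes to -47.3 kcal/mol.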